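Let us begin with the bonds in `C[C:3](C)=[C:6]=O.CC(=O)N(C)[C:2]#[C:9]C(F)(F)F>>CC(=O)N(C)[C:2]1=[C:9](C(F)(F)F)[C:3](C)(C)[C:6]1=O`: C3-C9 forms and C6-C2 forms. C3-C6 drops to a single bond, and C2-C9, drawn triple, ends as a double bond. Look at what each atom carries: C2 holds the amide nitrogen, C9 the trifluoromethyl group, C3 two methyl groups and C6 the oxygen. The product has a four-membered carbon ring. The step drawn here, read from left to right, is a [2+2] cycloaddition of a ketene with an alkyne to a cyclobutenone.

Now we want a height for this one saddle point, and the questions pile up. Which kind of energy do we quote? From which starting point do we count? How far apart do the answers lie?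

We fix our convention before we write anything down: here the level is ωB97M-V/def2-TZVP//B3LYP-D3(BJ)/def2-SVP in the gas phase, energies are told in electronic energy and a barrier is measured from the separated molecules, save where something else is named. On that footing the board shows a 26.6 kcal/mol barrier in electronic energy above the separated molecules at ωB97M-V/def2-TZVP//B3LYP-D3(BJ)/def2-SVP in the gas phase. Bring in the vibrations at their zero point and we write a 27.0 kcal/mol barrier in electronic energy with zero-point energy above the separated molecules at ωB97M-V/def2-TZVP//B3LYP-D3(BJ)/def2-SVP in the gas phase. For the shift itself, at B3LYP-D3(BJ)/def2-SVP in the gas phase, electronic energy with zero-point energy in place of electronic energy moves the barrier, counted from the separated molecules, by 0.4 kcal/mol: the two values count as about the same.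

The enthalpy of activation is the heat content of the saddle point minus that of the starting molecules at constant pressure, with vibrational and thermal terms included. On the board that is a 26.5 kcal/mol barrier in enthalpy above the separated molecules at ωB97M-V/def2-TZVP//B3LYP-D3(BJ)/def2-SVP in the gas phase. Looking at the shift again, at B3LYP-D3(BJ)/def2-SVP in the gas phase, enthalpy in place of electronic energy moves the barrier, counted from the separated molecules, by 0.1 kcal/mol: the two values count as about the same.

Free energy is the next line of our list, and the harmonic treatment comes with a 40.5 kcal/mol barrier in free energy (harmonic, 1 atm) above the separated molecules at ωB97M-V/def2-TZVP//B3LYP-D3(BJ)/def2-SVP in the gas phase. At B3LYP-D3(BJ)/def2-SVP in the gas phase, free energy (harmonic, 1 atm) in place of electronic energy raises the barrier, counted from the separated molecules, by 13.9 kcal/mol. Now the low modes: Grimme's treatment brings us to a 41.1 kcal/mol barrier in free energy (low modes after Grimme, 1 atm) above the separated molecules at ωB97M-V/def2-TZVP//B3LYP-D3(BJ)/def2-SVP in the gas phase. The standard state is what we touch now, and the harmonic line stands at a 38.6 kcal/mol barrier in free energy (harmonic, 1 M) above the separated molecules at ωB97M-V/def2-TZVP//B3LYP-D3(BJ)/def2-SVP in the gas phase. For the Grimme line we write a 39.2 kcal/mol barrier in free energy (low modes after Grimme, 1 M) above the separated molecules at ωB97M-V/def2-TZVP//B3LYP-D3(BJ)/def2-SVP in the gas phase.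

Every line so far starts from the separated molecules. The two partners also form a complex, a minimum at the reactant end of the path and a starting point of its own. From that minimum the calculation gives a 31.5 kcal/mol barrier in electronic energy above the complex of the two partners at ωB97M-V/def2-TZVP//B3LYP-D3(BJ)/def2-SVP in the gas phase. Our Grimme line, moved to the same zero, becomes a 32.9 kcal/mol barrier in free energy (low modes after Grimme, 1 M) above the complex of the two partners at ωB97M-V/def2-TZVP//B3LYP-D3(BJ)/def2-SVP in the gas phase. How far apart do the two zeros lie? Counted from the complex of the two partners the barrier in electronic energy at B3LYP-D3(BJ)/def2-SVP in the gas phase is 7.7 kcal/mol higher than counted from the separated molecules. Keep basis-set superposition in mind: with a double-zeta basis, partners that sit close use each other's basis functions, so the complex and the saddle point both come out a few kcal/mol too low relative to the separated molecules.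

The step ends with a -45.1 kcal/mol reaction energy in electronic energy between the minima at the two ends of the path at ωB97M-V/def2-TZVP//B3LYP-D3(BJ)/def2-SVP in the gas phase. We also note a -44.5 kcal/mol reaction energy in electronic energy between the minima at the two ends of the path at B3LYP-D3(BJ)/def2-SVP in the gas phase.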